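Let us put the reaction on the board and read it from left to right: `FC(F)(F)[C:2]#[N+:8][O-:9].C=CCN1C(=O)[CH:3]=[CH:6]C1=O>>C=CCN1C(=O)[C@@H:3]2[C:2](C(F)(F)F)=[N:8][O:9][C@@H:6]2C1=O`.

In the left-hand molecule, C2 carries the trifluoromethyl group and is drawn with a triple bond to N8, which holds a formal positive charge. N8 is bonded in turn to O9, which holds a formal negative charge. In the right-hand molecule, C3 and C6 are joined by a double bond inside a five-membered ring, and each of them sits next to a carbonyl group of that ring. The ring nitrogen between the two carbonyl groups carries an allyl group, and we see its double bond drawn unchanged on the product side.

Now the bonds. C2-C3 is a new bond and O9-C6 is a new bond, so two bonds form, and C2, N8, O9, C6 and C3 close into a new five-membered ring that shares C3-C6 with the old one. C3-C6 drops to a single bond. C2-N8 is drawn triple on the left and double on the right.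

The step drawn here, read from left to right, is a 1,3-dipolar cycloaddition of a nitrile oxide to an alkene.

Two matters stay open on our board: where the transition state comes, and how high it stands. Our conventions for all that comes: the level is B3LYP-D3(BJ)/def2-SVP in the gas phase, the energies are given in electronic energy and a barrier is counted from the complex of the two partners, unless something else is named. By bond order is meant the Wiberg bond order in the IAO basis, by charge the IAO charge.

We begin the walk along the path with the pairs C2 and C3, O9 and C6, the atoms that the new bonds join. The point at 3% of the stretch of the path in which the bonds change has an electronic energy at B3LYP-D3(BJ)/def2-SVP in the gas phase of 7.1 kcal/mol above the complex of the two partners, with 2.54 Å for C2-C3 (bond order 0.06), 2.65 Å for O9-C6 (0.05).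

Where does the transition state lie? The transition state comes at 32% of the stretch of the path in which the bonds change. What do we read for C2-C3 and O9-C6 at that point? The point at 32% of the stretch of the path in which the bonds change has an electronic energy at B3LYP-D3(BJ)/def2-SVP in the gas phase of 12.1 kcal/mol above the complex of the two partners, with 2.18 Å for C2-C3 (bond order 0.29), 2.38 Å for O9-C6 (0.20).

How high is the barrier? The climb comes out as a 12.1 kcal/mol barrier at B3LYP-D3(BJ)/def2-SVP in the gas phase, in electronic energy, above the complex of the two partners. Beside it stands a 15.0 kcal/mol barrier at ωB97M-V/def2-TZVP//B3LYP-D3(BJ)/def2-SVP in the gas phase, in electronic energy, above the complex of the two partners.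

And how far have the bond changes come at the transition state? Judged by how far the bond changes have come at the transition state, 26% on average (under 40% early, over 60% late), the transition state is early; the per cent of the stretch says where it lies on the way, which is another measure. Along the path the bonds change in one stage.

Now we read C2-C3 and O9-C6 once more. The point at 97% of the stretch of the path in which the bonds change has an electronic energy at B3LYP-D3(BJ)/def2-SVP in the gas phase of 30.6 kcal/mol below the complex of the two partners, with 1.55 Å for C2-C3 (bond order 0.95), 1.63 Å for O9-C6 (0.82). The path goes on beyond the point at 97% of that stretch: the energy there is still 8.5 kcal/mol above the minimum at the product end of the path. Across the whole path the calculation gives a -39.1 kcal/mol reaction energy at B3LYP-D3(BJ)/def2-SVP in the gas phase, in electronic energy, between the minima at the two ends of the path. B3LYP-D3(BJ)/def2-SVP puts this step's reaction energy too high: on the same geometries ωB97M-V/def2-TZVP gives -48.2 kcal/mol.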